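The reaction as drawn, `C[C:7](/[CH:4]=[C:6](/c1ccccn1)[CH:3]=[CH2:2])=[C:5]=O>>C[C:7]1=[CH:4][C:6](c2ccccn2)=[CH:3][CH2:2][C:5]1=O`, carries a methyl group on C7 and, on C6, a pyridine ring joined through the carbon next to its nitrogen. As drawn, from left to right, this step is a six-electron ring closure of a dienylketene to a cyclohexa-2,4-dienone. In the reactant, C5 is the central carbon of a ketene, doubly bonded both to oxygen and to C7. From C7 an open chain runs through C4, which bears one hydrogen, to C6, and on through C3, which also bears one hydrogen, to C2, a methylene end. The chain has its double bonds at C4-C6 and C3-C2. The product is drawn as a six-membered carbocycle with a ketone group. C5 is the ketone carbon, and its neighbours in the ring are C7 and C2. The one bond that forms is C5-C2, which joins the ketene carbon to the methylene end and closes the ring. C5-C7 drops to a single bond, C7-C4 rises to a double bond, C4-C6 drops to a single bond, C6-C3 rises to a double bond, and C3-C2 drops to a single bond. Every structure stays as optimised in the gas phase; a solvent model changes the energy alone; one level serves throughout, B3LYP-D3(BJ)/def2-SVP, and the energies are electronic; the zero of every barrier is the minimum at the reactant end of the path. This step's barrier stands at 5.9 kcal/mol in the gas phase and at 5.8 kcal/mol in a conductor-like polarizable continuum model of toluene, a shift of -0.1 kcal/mol with the change of medium. Looking at all 67 counted steps of this class, this change of medium moves the barrier by -0.2 kcal/mol in the median; -0.3 kcal/mol to -0.1 kcal/mol covers eight of ten steps; this step is one of the counted; it lies at the upper edge of that span. Where a further step of this class comes in, take 0.2 kcal/mol off its barrier in the gas phase to estimate the one in the conductor-like model of toluene, plus or minus 0.1 kcal/mol, the farthest that the span runs from its median; the margin is on the shift alone, not on how true the continuum model is. With this step's own numbers the rule reads 5.9 kcal/mol less 0.2 kcal/mol, or 5.7 kcal/mol; computed in the conductor-like model of toluene, the barrier is 5.8 kcal/mol; the two lie 0.1 kcal/mol apart, inside the margin; with nothing taken off the gap would be the same, 0.1 kcal/mol.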